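`[CH:3]#[N+:1][O-:5].O=C(c1ccco1)[CH:2]=[CH2:7]>>O=C(c1ccco1)[C@H:2]1[CH:3]=[N:1][O:5][CH2:7]1`

`Cl[C:3]#[N+:1][O-:5].O=C(c1ccco1)[CH:2]=[CH2:7]>>O=C(c1ccco1)[C@@H:2]1[C:3](Cl)=[N:1][O:5][CH2:7]1`

The pair shown is made of two reactions of a single class: from left to right as drawn, a 1,3-dipolar cycloaddition of a nitrile oxide to an alkene each time.

In both the hydrogen member and the chloro member, the alkene partner on the left-hand side is one and the same molecule: a furan ring on a carbonyl carbon, and on that carbonyl carbon a vinyl group whose inner carbon is C2 and whose methylene end is C7. Beside it stands a nitrile oxide, a three-atom chain C3, N1, O5 with a triple bond C3-N1, a positive formal charge on N1 and a negative one on O5. The right-hand side is a single molecule in each member, with a five-membered ring running C2, C3, N1, O5, C7 and back to C2. The ring has two new bonds, C3-C2 and O5-C7. C2-C7 drops to a single bond. C3-N1 is drawn as a double bond on the right-hand side, and the formal charges on N1 and O5 are gone. No drawn connection between atoms is lost. The one change from member to member is the group on C3: a hydrogen atom in the hydrogen member, a chlorine atom in the chloro member. That group sits directly on C3 on both sides, on an atom whose bonds change: on the left at the carbon end of the chain, on the right on the ring carbon between C2 and N1.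

Lower means further towards the negative; at 1.0 kcal/mol or less apart, two reaction energies are too close to call; neither kind of energy has structures of its own: structures and harmonic frequencies are those of B3LYP-D3(BJ)/def2-SVP; one definition serves both members: right-hand side less left-hand side, taken between the separate, relaxed molecules of the two sides; the reaction energies compared come from the single level B3LYP-D3(BJ)/def2-SVP, for the gas phase; the conditions behind a free energy are an ideal gas at 1 atm for each molecule, and 298.15 K; a product that is one molecule has less free motion than the two reactants had, and only the free energy counts that loss of entropy.

The hydrogen member has a reaction energy of -40.7 kcal/mol in electronic energy, the chloro member one of -51.3 kcal/mol: the chloro member is lower in reaction energy by 10.6 kcal/mol.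

The reaction energies in free energy are -24.5 kcal/mol (the hydrogen member) and -33.0 kcal/mol (the chloro member), so that the chloro member lies 8.5 kcal/mol lower.

The difference, the chloro member's reaction energy less the hydrogen member's, is what a formal exchange would cost or give: the chloro member's reaction forwards together with the hydrogen member's backwards.

As the kind of energy changes, the hydrogen member's reaction energy shifts by +16.2 kcal/mol, the chloro member's by +18.3 kcal/mol; that takes the difference from -10.6 kcal/mol to -8.5 kcal/mol: a change of 2.1 kcal/mol.

Within the class (865 counted pairs from 961 reactions), this change of the kind of energy shifts a reaction energy by 17.2 kcal/mol and the difference within a pair by 0.5 kcal/mol, median sizes; in eight pairs out of ten the difference changes by at most 1.0 kcal/mol; ranking is possible in electronic energy for 624 pairs: in free energy the ranking comes out the same in 553, opposite in none, too close to call in 71; that count includes this pair.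

For one more pair from the class, the difference in free energy can be put equal to the one in electronic energy, a rule that is off by 1.0 kcal/mol or less eight times out of ten; the lower member stays the lower in 553 of 624 pairs that can be ranked; the 0.5 kcal/mol of a difference compares with 17.2 kcal/mol for a reaction energy on its own: at least double; agreement between the two settings is counted; the accuracy of the harmonic treatment is a separate matter.

For this pair the rule is off by 2.1 kcal/mol, a miss outside the 1.0 kcal/mol that covers eight pairs in ten; in electronic energy as in free energy, the lower reaction energy belongs to the chloro member.

How often such an estimate holds was counted on some computed cases of the class; for further cases it may hold less often.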